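Look at this step with me: `C[N+:7]([C-:4](c1c(F)c(F)c(F)c(F)c1F)[CH:1]=[CH2:8])=[CH2:2]>>C[N:7]1[C:4](c2c(F)c(F)c(F)c(F)c2F)=[CH:1][CH2:8][CH2:2]1`. The step drawn here, read from left to right, is a 1,5-electrocyclisation of a C-vinyl azomethine ylide.

What sits on the reacting atoms? Start at N7 in the reactant. It carries a formal positive charge and a methyl group, with a double bond to C2 and a single bond to C4. C2 is a methylene end, bearing two hydrogens. And C4? It carries the formal negative charge and bears a pentafluorophenyl group. Its remaining partner is C1, a carbon with one hydrogen, and C1 is double-bonded to C8, a second methylene end. You are reading a chain of five atoms, C2, N7, C4, C1 and C8, with a methylene group at each terminus.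

What do you find on the other side? The product is a neutral molecule with no formal charges, and it holds a five-membered ring. Which bond is new? C2-C8 forms, joining the two methylene ends and closing that ring. Does any pair of atoms come apart? None does; what you see instead is double bonds changing place. N7-C2 drops to a single bond, which leaves N7 as an uncharged ring nitrogen. C1-C8 drops to a single bond too. C4-C1 rises to a double bond, and this double bond lies inside the ring, with the pentafluorophenyl group on its C4 end.

The energies are electronic, in the gas phase; reaction energies are differences between the reactant and the product, each at its lowest located minimum; both levels are run on one set of geometries, from B3LYP-D3(BJ)/def2-SVP. The reaction energy of this step is -39.2 kcal/mol at M06-2X/def2-TZVP, -43.3 kcal/mol at ωB97M-V/def2-TZVP; the shift is -4.1 kcal/mol. Within the class, over 124 counted steps, the same change of level shifts the reaction energy by -3.5 kcal/mol in the median, by -4.4 kcal/mol to -2.1 kcal/mol in eight of ten; this step, one of those counted, lies inside that span. Given a further step of the class, take 3.5 kcal/mol off the value at M06-2X/def2-TZVP, and the result estimates that step's reaction energy at ωB97M-V/def2-TZVP; 1.4 kcal/mol is the margin, as far as that span reaches from the median; the margin tells how well the one level can stand in for the other in this class, not how accurate either is. This step by the rule: -39.2 kcal/mol less 3.5 kcal/mol comes to -42.7 kcal/mol, against -43.3 kcal/mol at ωB97M-V/def2-TZVP; the two values lie 0.6 kcal/mol apart, inside the margin.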